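`C[N+:2]([BH3-:4])=[C:3](C1OCCO1)C1OCCO1`

You want H4-C3 made and B4-H4 broken; where do these atoms sit in `C[N+:2]([BH3-:4])=[C:3](C1OCCO1)C1OCCO1>>C[N:2]([BH2:4])[CH:3](C1OCCO1)C1OCCO1`? As drawn, from left to right, this step is a hydride shift from boron to carbon in the Lewis adduct of a borane and an imine. The step starts from the Lewis adduct of the borane and the imine, and the B-N bond stays; the saddle point and the path are computed here for that adduct alone, in the gas phase.

What do you have on the left? One molecule, the adduct: N2 carries a methyl group and is bonded to B4 and, by a double bond, to C3. N2 bears the formal plus charge and B4 the formal minus charge, and B4 holds three hydrogens, H4 among them. What sits on C3? Two identical five-membered rings, each made of three carbons and two oxygens, and each attached through the carbon that lies between its two oxygens. On the right you again have one molecule, an aminoborane with no formal charges, in which N2 is bonded to the methyl group, to B4 and to C3. Which bond is new there? H4-C3 forms, and C3 now holds the former H4, N2 and the two rings. Which bond is gone? B4-H4 breaks, and that leaves B4 with two hydrogens and N2. C3-N2 drops to a single bond in the same step.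

All energies are electronic energies in the gas phase; by reaction energy is meant the difference between the reactant and the product, each at its lowest located minimum; the two levels differ in how the energy is computed, not in the structures: the geometries are those of B3LYP-D3(BJ)/def2-SVP. For this step the calculation gives a reaction energy of -32.3 kcal/mol at B3LYP-D3(BJ)/def2-SVP and of -31.2 kcal/mol at B3LYP-D3(BJ)/def2-TZVP: a shift of +1.1 kcal/mol. Within the class, over 90 counted steps, the shift has a median of +1.3 kcal/mol, eight of ten from +0.9 kcal/mol to +1.6 kcal/mol; this step is among those counted and lies inside that span. On a further step of the class, its reaction energy at B3LYP-D3(BJ)/def2-SVP plus 1.3 kcal/mol stands for the one at B3LYP-D3(BJ)/def2-TZVP, with a margin of 0.4 kcal/mol, as far as that span reaches from the median; the margin tells how well the one level can stand in for the other in this class, not how accurate either is. For this step the rule yields -32.3 kcal/mol plus 1.3 kcal/mol, that is -31.0 kcal/mol; the calculation at B3LYP-D3(BJ)/def2-TZVP has -31.2 kcal/mol, 0.2 kcal/mol away, inside the margin.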